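We begin with what the forecaster could see: the two structures, the bonds that change, the level, the medium and what was asked. What it could not see is any number of the calculation, and for now we keep those covered as well. Let us put the drawing on the board: `CN(C)C(=O)C[S:3]C.FC(F)(F)[C:7](=[O:5])[O:2][OH:9]>>CN(C)C(=O)C[S@@:3](C)=[O:9].FC(F)(F)[C:7]([OH:5])=[O:2]`.

As drawn, from left to right, this step is an oxidation of a sulfide or thiophene at sulfur by a peracid.

The barrier is computed for the neutral sulfide and the neutral peracid in the gas phase, so it gives no rate, and this step alone does not show how a sulfide compares with its sulfoxide.

Let us name the two molecules. Partner A is `C[S:3]CC(=O)N(C)C`, which bears S3, and partner B is `[O:5]=[C:7]([O:2][OH:9])C(F)(F)F`, which bears O2, H9, O5, C7 and O9.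

Now we read the drawing slowly. S3 carries a methyl group and a methylene, and that methylene is joined to the carbonyl of the dimethylamide group. On the other molecule, C7 carries the trifluoromethyl group, a double bond to O5 and a single bond to O2, while O2 is joined to O9 and O9 to H9. Two bonds form on going across the arrow, S3-O9 and H9-O5. Two bonds break, O9-H9 and O9-O2. O2-C7 rises to a double bond and C7-O5 drops to a single bond, so the right-hand side shows the acid and the oxidised sulfur.

What did the forecaster make of this drawing? The forecaster reasoned that the trifluoromethyl group would make O9 a very electrophilic oxygen. The forecaster judged that the amide carbonyl would damp the sulfur somewhat, but that the sulfide would remain a readily oxidized nucleophile. The forecaster argued that these two effects would set the height of the barrier above the complex. The forecaster expected an early transition state because it thought the oxidant strongly activated and the step exothermic. The forecaster reasoned that O9-O2 would be stretched moderately from its resting length, while S3-O9 would still be long. The forecaster pictured H9 staying on O9, so that O9-H9 would remain essentially intact.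

Now we uncover the calculation, and we start with the saddle point itself. The optimised structure has a single imaginary frequency of 264i cm-1. Let us ask what moves in that mode. Of the stretching of the four forming and breaking bonds in the imaginary mode, S3-O9 makes up 53%, and of the stretching of the four forming and breaking bonds in the imaginary mode, O9-O2 makes up 44%.

We take the proton next, on its bond to O9. The calculation has an O9-H9 distance of 1.00 Å at the reactant end of the path and an O9-H9 distance of 0.99 Å at the transition state. The forecast of 1.01 Å for O9-H9 was 0.02 Å too long, which counts as a hit.

Our eyes go along the peroxide link to the neighbouring oxygen, where the path shows an O9-O2 distance of 1.43 Å at the reactant end of the path and an O9-O2 distance of 1.71 Å at the transition state. The forecast of 1.89 Å for O9-O2 was 0.18 Å too long.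

Two distances remain on the board, those of the bonds being made. On the sulfur side we write down an S3-O9 distance of 2.33 Å and then an S3-O9 distance of 1.54 Å at the product end of the path. On the carbonyl side we write down an H9-O5 distance of 1.84 Å at the transition state and then an H9-O5 distance of 1.05 Å at the product end of the path.

How high does this saddle point stand? Unless the sentence names something else, read every energy as electronic energy at PBE0-D3(BJ)/def2-SVP on geometries from B3LYP-D3(BJ)/def2-SVP in the gas phase and every barrier as measured from the complex of the two partners. The calculation gives a barrier of 9.1 kcal/mol at PBE0-D3(BJ)/def2-SVP//B3LYP-D3(BJ)/def2-SVP in the gas phase, in electronic energy, above the complex of the two partners. The blind forecast of 10.5 kcal/mol for the barrier in electronic energy above the complex of the two partners at PBE0-D3(BJ)/def2-SVP//B3LYP-D3(BJ)/def2-SVP in the gas phase was 1.4 kcal/mol too high, which counts as a hit.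

The step as a whole carries a -52.6 kcal/mol reaction energy at PBE0-D3(BJ)/def2-SVP//B3LYP-D3(BJ)/def2-SVP in the gas phase, in electronic energy, between the minima at the two ends of the path.

Let us pull the two partners apart at the saddle point and ask what each one pays. The electronic distortion energy of partner B at B3LYP-D3(BJ)/def2-SVP in the gas phase, 15.2 kcal/mol, is larger than that of partner A, 3.6 kcal/mol. Against this cost we set an electronic interaction energy of -20.5 kcal/mol between the two distorted partners at the transition state at B3LYP-D3(BJ)/def2-SVP in the gas phase.

Which pair of frontier orbitals faces each other across the smaller gap? The gap from the HOMO of partner A to the LUMO of partner B at B3LYP-D3(BJ)/def2-SVP, 4.5 eV, is smaller than the gap from the HOMO of partner B to the LUMO of partner A at B3LYP-D3(BJ)/def2-SVP, 8.9 eV.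

Now we come to the electrons and to the bonds themselves. Bond orders are Wiberg bond orders in the IAO basis and charges are IAO charges, at B3LYP-D3(BJ)/def2-SVP. We follow sulfur along the path and note 0.12 e on S3 at the reactant end of the path and 0.32 e on S3 at the transition state. For the oxygen that stays on C7, we note -0.14 e on O2 at the reactant end of the path and -0.27 e on O2 at the transition state.

At the saddle point the sulfur side has a bond order of 0.33 for S3-O9, and the peroxide link has a bond order of 0.62 for O9-O2. The bond order of O9-H9 at the transition state, 0.77, is larger than that of O9-O2, 0.62, and the bond order of H9-O5 at the transition state, 0.08, is smaller than that of S3-O9, 0.33.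

How far has each bond come? S3-O9 has covered 27% of the way to its product bond order at the transition state, and O9-O2 has covered 36% of the way to its product bond order. On the proton's side, H9-O5 has covered 9% of the way to its product bond order, and O9-H9 has covered -6% of the way to its product bond order. As for the sequence, along the path O9-O2 changes before O9-H9, and along the path H9-O5 and O9-H9 change together. Along the path the bonds change in one stage. On average the four forming and breaking bonds stand at 16% of their change in bond order at the transition state. The blind forecast that the transition state would be early holds: the saddle point is early. Oxidised sulfur needs a larger basis than def2-SVP. PBE0-D3(BJ)/def2-SVP puts this step's reaction energy too high: on the same geometries ωB97M-V/def2-TZVP gives -60.8 kcal/mol.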